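`Fc1c(F)c(F)c([C:3](=[CH2:1])/[CH:6]=[CH:2]\[CH:9]=[CH:11]/[CH3:8])c(F)c1F`

A pentafluorophenyl ring, a six-membered carbon ring with five fluorines, sits on C3, and C3 also carries the methylene end C1. C1 bears two hydrogens and no other group. At the other end of the chain, C8 is a methyl group on C11, and H8 is one of its three hydrogens. Between these ends lie C6, C2, C9 and C11, each with a single hydrogen. The step as drawn is `Fc1c(F)c(F)c([C:3](=[CH2:1])/[CH:6]=[CH:2]\[CH:9]=[CH:11]/[CH3:8])c(F)c1F>>Fc1c(F)c(F)c(/[C:3]([CH3:1])=[CH:6]/[CH:2]=[CH:9]\[CH:11]=[CH2:8])c(F)c1F`. The step drawn here, read from left to right, is a [1,7]-sigmatropic hydrogen shift.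

The reactant `[CH2:1]=[C:3](/[CH:6]=[CH:2]\[CH:9]=[CH:11]/[CH3:8])c1c(F)c(F)c(F)c(F)c1F` is an open chain of seven carbons, in the order C1, C3, C6, C2, C9, C11, C8. It has three double bonds in alternation, C1-C3, C6-C2 and C9-C11, and the two inner ones, C6-C2 and C9-C11, are both drawn cis. The H8-C8 bond breaks and the H8-C1 bond forms, which carries H8 from the methyl carbon to the methylene end. One bond forms and one breaks, and the carbon chain stays whole. Along it, C3-C1 drops to a single bond and C6-C3 rises to a double bond. C2-C6 drops to a single bond and C9-C2 rises to a double bond. C11-C9 drops to a single bond and C8-C11 rises to a double bond. The pentafluorophenyl ring has no bond among those that change. What is new in the product `[CH2:8]=[CH:11]/[CH:9]=[CH:2]\[CH:6]=[C:3](/[CH3:1])c1c(F)c(F)c(F)c(F)c1F` is a methyl group on C3, beside the pentafluorophenyl ring, and a methylene end at C8.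

The geometries come from B3LYP-D3(BJ)/def2-SVP; the barriers, electronic energies in the gas phase, count from the reactant at its lowest located minimum. +2.1 kcal/mol: by so much this step's barrier moves from M06-2X/def2-TZVP, 23.5 kcal/mol, to ωB97M-V/def2-TZVP, 25.6 kcal/mol. Its class, 151 steps computed alike, has a median of +1.4 kcal/mol for that change, with eight of ten from +1.0 kcal/mol to +1.9 kcal/mol: this step lies over the upper end of that span. A next step of this class computed alike: its barrier at M06-2X/def2-TZVP plus the class's median, give or take 0.5 kcal/mol, is what to expect at ωB97M-V/def2-TZVP: it held in eight of ten or more of these steps. This step's own sum, 24.9 kcal/mol, misses its barrier at ωB97M-V/def2-TZVP by 0.7 kcal/mol: more than the allowance.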